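In `O=[c:6]1[o:2][c:8](-c2ccc(F)s2)[n:5][s:1]1` a fluorothiophene ring sits on C8, attached through the thiophene carbon next to the ring sulfur, and the fluorine stands on the carbon at the other side of that sulfur; C6 carries an exocyclic carbonyl oxygen. The reaction as drawn is `O=[c:6]1[o:2][c:8](-c2ccc(F)s2)[n:5][s:1]1>>O=[C:6]=[O:2].Fc1ccc([C:8]#[N+:5][S-:1])s1`. The step drawn here, read from left to right, is a loss of carbon dioxide from a 1,3,4-oxathiazol-2-one to a nitrile sulfide. The reactant is one neutral molecule built on a five-membered ring, in which C8 stands between O2 and N5, and C6 between O2 and S1. Two bonds break: C8-O2 and S1-C6. The drawing shows no new link between atoms that were unbonded in the reactant; what is new on the product side lies in the multiplicity of bonds. The product side holds two molecules. One is `O=[C:6]=[O:2]`, in which C6 carries two double bonds, one of them to the carbonyl oxygen of the reactant; C6-O2 rises to a double bond. The other is `Fc1ccc([C:8]#[N+:5][S-:1])s1`, an open chain on the fluorothiophene ring. In it C8-N5 is drawn as a triple bond, N5 bears a formal positive charge, and S1, the terminal atom, bears a formal negative charge. The comparison is of electronic energies in the gas phase; the two levels differ in how the energy is computed, not in the structures: the geometries are those of B3LYP-D3(BJ)/def2-SVP; reaction energies are differences between the separate, relaxed molecules of the two sides. At M06-2X/def2-TZVP this step's reaction energy is 17.8 kcal/mol; at ωB97M-V/def2-TZVP it is 22.7 kcal/mol; the shift is +4.9 kcal/mol. In this class, with 261 steps counted, shifts run from +4.4 kcal/mol to +5.0 kcal/mol in eight cases of ten, with a median of +4.7 kcal/mol; this step, one of those counted, lies inside that span. As to a further step of the class, the reaction energy at ωB97M-V/def2-TZVP is estimated as the one at M06-2X/def2-TZVP plus 4.7 kcal/mol; 0.3 kcal/mol is the margin, as far as that span reaches from the median; such a margin covers the move from one level to the other and says nothing of the error left at the second. On this step: 17.8 kcal/mol plus 4.7 kcal/mol gives 22.5 kcal/mol; at ωB97M-V/def2-TZVP the calculation gives 22.7 kcal/mol, a gap of 0.2 kcal/mol, inside the margin.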